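`[H]/N=[CH:6]/[N:5]=[N:2]/C`

On C6 sit a hydrogen, H6, and an imino group whose nitrogen carries a hydrogen of its own, and directly beside C6 stands N5, the inner nitrogen of an azo unit, in `[H]/N=[CH:6]/[N:5]=[N:2]/C>>[H]/N=[C-:6]/[NH+:5]=[N:2]/C`. The class of this step gathers steps that start from one molecule, drawn from two public data sets and recomputed at one level, in each of which, as here, a hydrogen-nitrogen bond forms and a carbon-hydrogen bond breaks. The sorting looks at the changing bonds and at which of them share an atom, at nothing beyond in the molecule; the members hold up to 9 non-hydrogen atoms. The reactant is a neutral open chain of five non-hydrogen atoms. Along the chain stand the imino nitrogen, C6, N5, N2 and a methyl carbon. N5 carries no hydrogen and is doubly bonded to N2, and N2 bears the methyl group. C6 and N5 are joined by a single bond, so the atom that gives up H6 and the atom that takes it are direct neighbours. The new bond is N5-H6, and the bond that breaks is C6-H6. The product is drawn with two formal charges of opposite sign. C6 now bears no hydrogen and a negative charge, with the imino nitrogen and N5 as its two neighbours. N5 now bears the former H6 and a positive charge, and its three neighbours are C6, H6 and N2. The two charges cancel, so the product as drawn is neutral overall, like the reactant. One level throughout, B3LYP-D3(BJ)/def2-SVP, gas phase, geometries and harmonic frequencies included; in this class one molecule passes through the saddle point; each barrier is taken from the minimum at the reactant end of the path. To the electronic barrier is added the change in zero-point energy, the energy that a molecule's vibrations keep even at absolute zero. A correction of -4.4 kcal/mol leads from this step's barrier of 68.8 kcal/mol in electronic energy to 64.4 kcal/mol with zero-point energy. 197 steps of the class are counted: their median correction is -3.7 kcal/mol, and four of five run from -4.3 kcal/mol to -3.2 kcal/mol; this step's correction lies under that range. For a further step of the class: its electronic barrier less 3.7 kcal/mol, margin 0.6 kcal/mol: enough in at least four of five counted steps. For this step the median correction gives 65.1 kcal/mol, the computed barrier 64.4 kcal/mol: a gap of 0.7 kcal/mol, outside the margin. With the geometries unchanged, a better level, ωB97M-V/def2-TZVP, gives this step an electronic barrier of 76.7 kcal/mol.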